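The azide `C[N:3]=[N+:5]=[N-:7]` carries one methyl group, on N3; its chain runs on through the central N5, which bears the formal positive charge, to the terminal N7, which bears the formal negative charge and has no substituent. The alkyne `C[C:6]#[C:4]c1cc(F)cc(F)c1` is unsymmetrical: C6 carries a methyl group, and C4 carries a phenyl ring with two fluorine atoms, each meta to the ring carbon joined to C4. Neither alkyne carbon bears a hydrogen, so the triple bond is internal. The reaction as drawn is `C[N:3]=[N+:5]=[N-:7].C[C:6]#[C:4]c1cc(F)cc(F)c1>>C[n:3]1[n:5][n:7][c:4](-c2cc(F)cc(F)c2)[c:6]1C`. The step drawn here, read from left to right, is a 1,3-dipolar cycloaddition of an azide to an alkyne. Each end of the azide chain meets one alkyne carbon: N3, the methyl-bearing nitrogen, bonds to C6, the methyl-bearing carbon, and N7, the unsubstituted nitrogen, bonds to C4, the aryl-bearing carbon. Two bonds form, N3-C6 and N7-C4. N3-N5 and N5-N7, each drawn double in the azide, and C6-C4, drawn triple in the alkyne, all become bonds of the new ring. The product `C[c:6]1[c:4](-c2cc(F)cc(F)c2)[n:7][n:5][n:3]1C` has a new ring of five atoms, three adjacent nitrogens and two adjacent carbons, in which N3 and C6 each bear a methyl group and C4 bears the difluorophenyl group. Barriers from the complex of the two partners, in electronic energy, in the gas phase, on geometries optimised at B3LYP-D3(BJ)/def2-SVP. From B3LYP-D3(BJ)/def2-SVP to ωB97M-V/def2-TZVP this step's barrier goes from 22.5 kcal/mol to 26.0 kcal/mol: by +3.5 kcal/mol. Of its class 34 steps are computed alike: for them that move has a median of +3.9 kcal/mol, and eight of ten lie between +3.1 kcal/mol and +5.0 kcal/mol: this step lies inside that span. An estimate for a next step of the class computed alike: its barrier at B3LYP-D3(BJ)/def2-SVP and the class's median on top, 1.1 kcal/mol either way, for the barrier at ωB97M-V/def2-TZVP; eight of ten or more of the counted steps bear that out. This step's own barriers, 22.5 kcal/mol at B3LYP-D3(BJ)/def2-SVP and 26.0 kcal/mol at ωB97M-V/def2-TZVP, differ by 3.5 kcal/mol; once the median is added the distance is 0.4 kcal/mol (the sum: 26.4 kcal/mol): within the allowance. The 34 steps counted include this step.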